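Every member starts from the same ring, `O=c1o[cH:8][cH:3][cH:9][c:7]1Cl`, and the groups around its reacting atoms stay the same. C7 carries the chlorine and is bonded to the carbonyl carbon of the ring. C8 carries a hydrogen and is bonded to the ring oxygen. Between them stand C9 and C3, each with one hydrogen; C9 is bonded to C7, and C3 is bonded to C8. The partner is a terminal alkyne, for the bromo member `Br[C:1]#[CH:4]`: C4 carries a hydrogen, and C1 carries the group that varies.

The whole step, drawn for the bromo member, is `O=c1o[cH:8][cH:3][cH:9][c:7]1Cl.Br[C:1]#[CH:4]>>O=C1O[C@H:8]2[CH:3]=[CH:9][C@:7]1(Cl)[CH:4]=[C:1]2Br`. Two bonds form, C7-C4 and C8-C1, and the carbonyl carbon and the ring oxygen end up as a bridge between C7 and C8. In the drawn product C9-C3 rises to a double bond, C7-C9 and C3-C8 each drop to a single bond, and C4-C1 is drawn as a double bond. The varying group ends up on an alkene carbon bonded directly to C8, and the hydrogen on C4 sits on the alkene carbon bonded to C7.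

The seven members differ only in the group on C1. In three of them a heteroatom stands directly on C1: bromine in the bromo member, boron with two methoxy groups in the dimethoxyboryl member, `[CH:4]#[C:1]B(OC)OC`, and sulfur with a methyl group in the methylthio member, `[CH:4]#[C:1]SC`. In three others a carbon stands on C1: the quaternary carbon of the tert-butyl member, `[CH:4]#[C:1]C(C)(C)C`, and a ring carbon in the 2-thienyl member, `[CH:4]#[C:1]c1cccs1`, and the 2-pyridyl member, `[CH:4]#[C:1]c1ccccn1`. That ring carbon is bonded to sulfur in the first ring and to nitrogen in the second. The hydrogen member, `[CH:4]#[CH:1]`, carries a hydrogen on C1 as well as on C4.

Which of these groups should give the lowest barrier? The forecaster reasoned that the barrier would depend mainly on how well the group on C1 donates electron density into the alkyne and supports the charge and radical character on C1. The forecaster assumed that any group pressing on the forming C1-C8 bond would add a secondary penalty. The forecaster expected that the methylthio group would give the lowest barrier through lone-pair donation from sulfur directly on C1. The dimethoxyboryl group should come next, through the empty orbital on boron that conjugates with the developing pi bond. The 2-thienyl ring should then come as an electron-rich donor, and the 2-pyridyl ring should sit just above it as an electron-poor one. The forecaster judged that bromine would give the bromo member a small edge over the hydrogen member, with its lone-pair donation offset by inductive withdrawal. The tert-butyl group should give the highest barrier as a weak donor with no conjugation that also presses on the forming C1-C8 bond.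

Now the energies. Unless something else is named, an energy here is an electronic energy at ωB97M-V/def2-TZVP on geometries from B3LYP-D3(BJ)/def2-SVP in the gas phase, and a barrier is counted from the separated molecules. Across the seven members the calculation finds a range of 3.9 kcal/mol between the lowest and the highest value of the barrier in electronic energy above the separated molecules at ωB97M-V/def2-TZVP//B3LYP-D3(BJ)/def2-SVP in the gas phase in the series. The blind forecast that the barriers would rise in the order the methylthio member, the dimethoxyboryl member, the 2-thienyl member, the 2-pyridyl member, the bromo member, the hydrogen member and the tert-butyl member does not hold: in rising order of the barrier in electronic energy above the separated molecules at ωB97M-V/def2-TZVP//B3LYP-D3(BJ)/def2-SVP in the gas phase: the 2-pyridyl member, 18.7 kcal/mol, and the dimethoxyboryl member, 19.0 kcal/mol, and the methylthio member, 19.4 kcal/mol, about the same; the bromo member, 21.7 kcal/mol, and the hydrogen member, 21.9 kcal/mol, and the tert-butyl member, 22.3 kcal/mol, and the 2-thienyl member, 22.6 kcal/mol, about the same.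

What do the saddle points look like? Each ring end meets one alkyne carbon, and the two contacts can be compared within each member. C8-C1 at the transition state of the hydrogen member, 2.14 Å, is shorter than C7-C4, 2.28 Å, and C8-C1 at the transition state of the bromo member, 2.18 Å, is shorter than C7-C4, 2.31 Å. The 2-pyridyl and tert-butyl members come next: C8-C1 at the transition state of the 2-pyridyl member, 2.15 Å, is shorter than C7-C4, 2.27 Å, and C8-C1 at the transition state of the tert-butyl member, 2.20 Å, is shorter than C7-C4, 2.25 Å. Two further members complete the comparison of unequal pairs: C7-C4 at the transition state of the 2-thienyl member, 2.17 Å, is shorter than C8-C1, 2.24 Å, and C7-C4 at the transition state of the dimethoxyboryl member, 2.12 Å, is shorter than C8-C1, 2.22 Å. For the group that puts sulfur on C1, C7-C4 at the transition state of the methylthio member, 2.23 Å, and C8-C1, 2.21 Å, are about the same.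

Lengths are one measure of these contacts, and bond orders are another. By bond order is meant the Wiberg bond order in the IAO basis, at B3LYP-D3(BJ)/def2-SVP. As to the place on the path, the transition state is early in all seven members. C7-C4 and C8-C1 are about equally far along at the transition state of the 2-thienyl member. At the transition state of the methylthio member, C8-C1 and C7-C4 are about equally far along, and C8-C1 and C7-C4 are about equally far along at the transition state of the tert-butyl member. The mean progress of the two new bonds can be read member by member. On average the two forming bonds stand at 38% of their change in bond order at the transition state of the dimethoxyboryl member, and on average the two forming bonds stand at 32% of their change in bond order at the transition state of the bromo member. How evenly do the two bonds change? The calculation assigns a synchronicity of 0.98 at the transition state of the methylthio member, a synchronicity of 0.94 at the transition state of the dimethoxyboryl member and a synchronicity of 0.89 at the transition state of the hydrogen member.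

Now the energy of the whole reaction. The bromo member comes out with a reaction energy for the bromo member of -43.6 kcal/mol in electronic energy between the separate, relaxed molecules of the two sides at ωB97M-V/def2-TZVP//B3LYP-D3(BJ)/def2-SVP in the gas phase. The dimethoxyboryl member stands at a reaction energy for the dimethoxyboryl member of -34.9 kcal/mol in electronic energy between the separate, relaxed molecules of the two sides at ωB97M-V/def2-TZVP//B3LYP-D3(BJ)/def2-SVP in the gas phase. Across the series the barrier in electronic energy above the separated molecules at ωB97M-V/def2-TZVP//B3LYP-D3(BJ)/def2-SVP in the gas phase shows no usable straight-line relation with the reaction energy in electronic energy between the separate, relaxed molecules of the two sides at ωB97M-V/def2-TZVP//B3LYP-D3(BJ)/def2-SVP in the gas phase.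

Does the C7-C4 distance at the transition state go along with the barrier?

Among the seven members, in seven of the nine pairs that differ in both, the lower barrier in electronic energy above the separated molecules at ωB97M-V/def2-TZVP//B3LYP-D3(BJ)/def2-SVP in the gas phase goes with the shorter C7-C4 distance at the transition state, in the other two with the longer; in three further pairs the barrier differs though that distance does not.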